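The first thought on seeing these structures goes to the five-membered ring that they close: `N#CC[N:6]=[N+:4]=[N-:2].FC(F)(F)C[C:5]#[CH:9]>>N#CC[n:6]1[n:4][n:2][c:5](CC(F)(F)F)[cH:9]1`.

As drawn, from left to right, this step is a 1,3-dipolar cycloaddition of an azide to an alkyne.

Partner A is `N#CC[N:6]=[N+:4]=[N-:2]`, which bears N2, N4 and N6, and partner B is `[CH:9]#[C:5]CC(F)(F)F`, which bears C5 and C9. Two bonds form, N6-C9 and N2-C5. N6 bears the cyanomethyl group and N2 is the terminal azide nitrogen. C5 bears the trifluoroethyl group and C9 is the terminal alkyne carbon.

How high should the climb be? The forecaster reasoned that each of the two groups would stand one saturated carbon away from the reacting centres. It judged that neither group was conjugated with the pi systems. The cyanomethyl group was expected to weaken the azide as a nucleophile. The trifluoroethyl group was expected to make the alkyne a somewhat better acceptor, and the forecaster thought that this would partly compensate. The forecaster concluded that the barrier should sit close to that of an unactivated alkyl azide with an unactivated terminal alkyne.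

Which of the two new bonds should be the shorter at the transition state? The forecaster expected N6-C9 to be the more advanced. It reasoned that C9 would be the open end of the alkyne, and it mistakenly thought that N6 would be the more electrophilic end of the azide once the nitrogen chain bent, though the substituted N6 is the nucleophilic end and the terminal N2 is the electrophilic one. The forecaster expected N2-C5 to be the longer bond. It argued that the trifluoroethyl group would stand nearby and, on the same mistaken view of the azide, that N2 would be the less reactive end toward such a carbon.

Where on the path should the transition state sit? The forecaster pictured an azide already bent and an alkyne starting to pyramidalize. It concluded that the transition state would be central.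

What does the calculated structure look like? The optimised transition state has N6-C9 measuring 2.20 Å at the transition state, and the forecast of 2.15 Å for N6-C9 proved 0.05 Å too short, which counts as a hit. For the other new bond the same structure shows N2-C5 measuring 2.19 Å. The forecast of 2.25 Å for N2-C5 proved 0.06 Å too long, which counts as a hit.

How far have the bonds come on their way to the ring? The closed ring has N6-C9 measuring 1.36 Å at the product end of the path and N2-C5 measuring 1.37 Å. Bond orders are Wiberg bond orders in the IAO basis and charges are IAO charges, at B3LYP-D3(BJ)/def2-SVP. The two new bonds carry an N6-C9 bond order of 0.27 at the transition state and an N2-C5 bond order of 0.28. In the azide chain and the alkyne link the structure shows an N4-N2 bond order of 2.15 and a C9-C5 bond order of 2.55. Counted as progress, the two forming bonds have made 21% of their change in bond order on average. The blind forecast that the transition state would be central does not hold: the transition state is early.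

Which motion crosses the saddle point? The calculated structure has a single imaginary frequency of 391i cm-1, and N6-C9 makes up 40% of the stretching of the two forming bonds in the imaginary mode.

How high is the climb in the end? Unless something else is named, barriers are counted from the complex of the two partners and given in electronic energy, in the gas phase, at ωB97M-V/def2-TZVP//B3LYP-D3(BJ)/def2-SVP. One split of the climb comes first. The 17.7 kcal/mol of electronic energy to distort partner A, the 7.4 kcal/mol of electronic energy to distort partner B and the electronic interaction energy of -12.3 kcal/mol between them add up to the barrier of 12.8 kcal/mol in electronic energy above the separated molecules at B3LYP-D3(BJ)/def2-SVP in the gas phase. For the barrier itself, the calculation gives a barrier of 22.8 kcal/mol at ωB97M-V/def2-TZVP//B3LYP-D3(BJ)/def2-SVP in the gas phase, in electronic energy, above the complex of the two partners. The blind forecast of 27.5 kcal/mol for the barrier in electronic energy above the complex of the two partners at ωB97M-V/def2-TZVP//B3LYP-D3(BJ)/def2-SVP in the gas phase proved 4.7 kcal/mol too high.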